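The alkene `CC(C)(C)O/[CH:7]=[CH:2]/C` carries two different groups on its double bond: C7 bears a tert-butoxy group, attached through oxygen, and one hydrogen, whereas C2 bears a methyl group and one hydrogen. The second molecule, `[CH2:4]=[N+:5]=[N-:1]`, is a chain of three heavy atoms, with a methylene end at C4, a central N5 with a formal positive charge and a terminal N1 with a formal negative charge. Each end of this chain can bond to either alkene carbon, and that gives a fork with two orientations. In the tert-butoxy-bearing carbon at carbon path, drawn as `[CH2:4]=[N+:5]=[N-:1].CC(C)(C)O/[CH:7]=[CH:2]/C>>CC(C)(C)O[C@@H:7]1[CH2:4][N:5]=[N:1][C@H:2]1C`, C4-C7 forms and N1-C2 forms. In the tert-butoxy-bearing carbon at nitrogen path, drawn as `[CH2:4]=[N+:5]=[N-:1].CC(C)(C)O/[CH:7]=[CH:2]/C>>CC(C)(C)O[C@H:7]1[N:1]=[N:5][CH2:4][C@@H:2]1C`, C4-C2 forms and N1-C7 forms. Each path makes two new bonds and closes a five-membered ring of C4, N5, N1 and the two alkene carbons. On each path C4-N5 drops to a single bond, and the carbon-carbon double bond of the alkene drops to a single bond as well. The two rings differ in what stands beside the oxygen-bearing carbon: in `C[C@@H:2]1[N:1]=[N:5][CH2:4][C@H:7]1OC(C)(C)C` C7 is bonded to C4 and C2 to N1, and in `C[C@H:2]1[CH2:4][N:5]=[N:1][C@@H:7]1OC(C)(C)C` C7 is bonded to N1 and C2 to C4.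

A forecast made from the structures alone would start with the oxygen on C7. The forecaster reasoned that the tert-butoxy group would push electron density onto C2. C2 would then be the most nucleophilic carbon of the alkene and should pair with C4. The forecaster thought that a new bond from C4 to C2 would leave partial positive character on C7. The lone pair of the tert-butoxy oxygen should stabilise that character there. A bond from C4 to C7 would leave the positive character on C2, and a methyl group should stabilise it only weakly. The forecaster argued that the forming C4-C7 bond would also have to pass the tert-butoxy group. The forecaster expected that the path joining C4 to C2 and N1 to C7 would have the lower barrier. Energies are given in electronic energy at ωB97M-V/def2-TZVP//B3LYP-D3(BJ)/def2-SVP in the gas phase and a barrier is counted from the separated molecules, unless something else is named. The blind forecast that the tert-butoxy-bearing carbon at nitrogen path would have the lower barrier does not hold: the barrier in electronic energy above the separated molecules at ωB97M-V/def2-TZVP//B3LYP-D3(BJ)/def2-SVP in the gas phase on the tert-butoxy-bearing carbon at nitrogen path, 19.5 kcal/mol, and that on the tert-butoxy-bearing carbon at carbon path, 19.9 kcal/mol, are about the same.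

What do the two transition states look like? In each, the reacting atoms form a ring of five atoms. The bond orders are of Wiberg's kind, in the IAO basis, at B3LYP-D3(BJ)/def2-SVP. Take the orientation that joins C7 to C4: its saddle point has 2.20 Å for C4-C7 and 2.30 Å for N1-C2 at the transition state of the tert-butoxy-bearing carbon at carbon path. How far have these two bonds come at this structure? C4-C7 stands at 37% of its change in bond order, and N1-C2 stands at 31% of its change in bond order. In the other orientation, which joins C7 to N1, the optimised saddle point has 2.20 Å for C4-C2 and 2.39 Å for N1-C7 at the transition state of the tert-butoxy-bearing carbon at nitrogen path. For this pair of new bonds, C4-C2 stands at 37% of its change in bond order, and N1-C7 stands at 28% of its change in bond order. Where along the reaction do these structures stand? The transition state is early in both paths.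

With both saddle points in view, the two barriers can be set side by side: the barrier in electronic energy above the separated molecules at ωB97M-V/def2-TZVP//B3LYP-D3(BJ)/def2-SVP in the gas phase of the tert-butoxy-bearing carbon at carbon path and that of the tert-butoxy-bearing carbon at nitrogen path lie 0.4 kcal/mol apart, which counts as about the same. The tert-butoxy-bearing carbon at nitrogen path and the tert-butoxy-bearing carbon at carbon path lie too close to name a winner. The two rings at the far side of the fork can be compared as well: the reaction energy in electronic energy between the separate, relaxed molecules of the two sides at ωB97M-V/def2-TZVP//B3LYP-D3(BJ)/def2-SVP in the gas phase on the tert-butoxy-bearing carbon at carbon path, -37.7 kcal/mol, is higher than that on the tert-butoxy-bearing carbon at nitrogen path, -39.4 kcal/mol. One other comparison of the two barriers remains: the barrier in electronic energy above the separated molecules at B3LYP-D3(BJ)/def2-SVP in the gas phase on the tert-butoxy-bearing carbon at carbon path, 16.6 kcal/mol, is higher than that on the tert-butoxy-bearing carbon at nitrogen path, 15.5 kcal/mol.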